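`C[N@@+:7](c1ccccc1)([CH2:3][C:6]#[CH:1])[O-:8]>>C[N:7](c1ccccc1)[O:8][CH:1]=[C:6]=[CH2:3]`

`COC(=O)C[N@@+:7](C)([CH2:3][C:6]#[CH:1])[O-:8]>>COC(=O)C[N:7](C)[O:8][CH:1]=[C:6]=[CH2:3]`

One class holds both reactions shown: taken from left to right as drawn, either one is a [2,3] shift of propargylamine N-oxides to O-allenyl hydroxylamines.

The single change between the two structures lies on N7: the phenyl member carries a phenyl ring there, bound through a ring carbon, and the (methoxycarbonyl)methyl member carries a methylene carbon that bears the ester group. On the left-hand side of both reactions, N7 has a formal positive charge and O8 a formal negative charge. N7 also holds the propargyl chain, in which C3 is a methylene carbon and C6 and C1 are the two carbons of the triple bond, with C1 at the terminal position. On the right-hand side, the formal charges are gone and O8 bears an allenyl group through C1, with C3 as the methylene end of the allene. In both members, the C1-O8 bond forms and the C3-N7 bond breaks. C1-C6 drops to a double bond and C6-C3 rises to a double bond. The changed group sits directly on N7, an atom whose bonds change, on both sides. On the left-hand side, N7 is bonded to C3; on the right-hand side, that bond is gone and O8, next to N7, is bonded to C1. In the (methoxycarbonyl)methyl member, the ester group stands one carbon away from N7.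

Reactants and products keep their gas-phase structures, and the solvent model is applied to these in a single-point calculation; reaction energies are ranked with their signs, the more negative being the lower, and not ranked at 1.0 kcal/mol or less apart; either member's reaction energy is a difference between the reactant and the product, each at its lowest located minimum: right-hand side less left-hand side; the four reaction energies are electronic energies, computed at B3LYP-D3(BJ)/def2-SVP.

The phenyl member's reaction energy in the gas phase amounts to -25.5 kcal/mol, the (methoxycarbonyl)methyl member's to -20.6 kcal/mol: the phenyl member is lower in reaction energy by 4.9 kcal/mol.

In a conductor-like polarizable continuum model of acetonitrile the reaction energy of the phenyl member is -19.7 kcal/mol and that of the (methoxycarbonyl)methyl member -14.2 kcal/mol; the difference comes to 5.5 kcal/mol, and the lower value belongs to the phenyl member.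

The difference, the (methoxycarbonyl)methyl member's reaction energy less the phenyl member's, is what a formal exchange would cost or give: the (methoxycarbonyl)methyl member's reaction forwards together with the phenyl member's backwards.

The step from the gas phase to the conductor-like model of acetonitrile changes the reaction energy of the phenyl member by +5.8 kcal/mol and that of the (methoxycarbonyl)methyl member by +6.4 kcal/mol; the difference was +4.9 kcal/mol and becomes +5.5 kcal/mol: a change of 0.6 kcal/mol.

Within the class (46 counted pairs from 36 reactions), by size, reaction energies shift by 6.5 kcal/mol in the median and differences change by 0.4 kcal/mol; eight in ten differences change by no more than 0.9 kcal/mol; a lower member is named in the gas phase in 25 pairs; in the conductor-like model of acetonitrile that member stays lower in 22, gives way in none, and the call is too close in 3; the pairs counted for the class include this pair.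

If a pair is a new one of this class, the difference in the gas phase serves as the estimate in the conductor-like model of acetonitrile, to within 0.9 kcal/mol eight times out of ten; the ranking is kept in 22 of 25 ranked pairs; single reaction energies are shifted at least twice as much, 6.5 kcal/mol against 0.4 kcal/mol in the median; what is measured is the change of medium, not the error of the continuum model.

This pair: a change of 0.6 kcal/mol in the difference, within the 0.9 kcal/mol that covers eight pairs in ten; and the phenyl member keeps the lower reaction energy from the gas phase to the conductor-like model of acetonitrile.

How often such an estimate holds was counted on some computed cases of the class; for further cases it may hold less often.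

B3LYP-D3(BJ)/def2-SVP puts the gas-phase reaction energies too low: on the same geometries ωB97M-V/def2-TZVP gives -18.3 kcal/mol for the phenyl member and -14.6 kcal/mol for the (methoxycarbonyl)methyl member.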